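Let us start with what the drawing of `C1N[CH2:7][C:8]1=[N:1][OH:3]` puts in front of us. We have a four-membered ring that holds one amine nitrogen and three carbons. C8 is the ring carbon that carries the exocyclic double bond to N1, and N1 carries the hydroxyl group, O3 with H3 on it. C7 is a ring methylene, bonded to C8 on one side and to the amine nitrogen on the other. The product is the open chain `C(N[CH3:7])[C:8]#[N+:1][O-:3]`. C7 is now a methyl group on the amine nitrogen, and C8, N1 and O3 are drawn as a nitrile oxide, with a positive formal charge on N1 and a negative one on O3. So, going by the drawings, C8-C7 breaks, O3-H3 breaks, and C7-H3 forms. The reacting atoms H3, O3, N1, C8 and C7 form a ring of five atoms at the transition state.

What would one say with nothing but these drawings? The forecaster reasoned that opening the small ring and making the carbon-nitrogen triple bond should both help the reaction. It thought that cleaving a carbon-carbon sigma bond and moving a hydrogen across so short a cycle would still cost energy, and that the ring opening would keep that cost down. The forecaster argued that the amine nitrogen would stabilise C7 while the carbon-carbon bond stretches. It expected the hydroxyl bond to loosen next and the delivery of the hydrogen to carbon to come at the very end, completed beyond the saddle point. The forecaster concluded that the transition state would be late and that the path would run in two stages, heavy atoms first and the hydrogen afterwards.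

Now we walk along the path. We write two conventions on the board: energies are given in electronic energy at B3LYP-D3(BJ)/def2-SVP in the gas phase, unless something else is named, and a barrier is counted from the minimum at the reactant end of the path. Also, the bond orders are of Wiberg's kind, in the IAO basis.

We stop at a point on the reactant side and look at where H3 stands between O3 and C7, and at the ring bond beside it: 25% into the stretch of the path in which the bonds change, the electronic energy at B3LYP-D3(BJ)/def2-SVP in the gas phase stands at 36.4 kcal/mol above the minimum at the reactant end of the path; C7-H3 is 1.81 Å long (bond order 0.09), C8-C7 is 1.87 Å long (0.79), O3-H3 is 0.99 Å long (0.76).

Where is the top? In the calculation, the transition state lies at 52% of the stretch of the path in which the bonds change. There the climb comes out as a barrier in electronic energy above the minimum at the reactant end of the path at B3LYP-D3(BJ)/def2-SVP in the gas phase that comes to 59.6 kcal/mol. On the same geometries, the second functional yields a barrier in electronic energy above the minimum at the reactant end of the path at ωB97M-V/def2-TZVP//B3LYP-D3(BJ)/def2-SVP in the gas phase that comes to 65.1 kcal/mol. On the height of that climb, the blind forecast of 38.0 kcal/mol for the barrier in electronic energy above the minimum at the reactant end of the path at B3LYP-D3(BJ)/def2-SVP in the gas phase lies 21.6 kcal/mol under the calculated value.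

How do the three bonds compare at the top? For the two that break, at the transition state, C8-C7 and O3-H3 are about equally far along. For the two bonds to the hydrogen, at the transition state, O3-H3 and C7-H3 are about equally far along. As to where the saddle point sits among the bond changes, the blind forecast that the transition state would be late does not hold: judged by how far the bond changes have come, the transition state is central.

Next we go over to the product side and ask the same things of the same three bonds: where is H3 now, and what is there between C8 and C7? Here 76% into the stretch of the path in which the bonds change, the electronic energy at B3LYP-D3(BJ)/def2-SVP in the gas phase stands at 45.5 kcal/mol above the minimum at the reactant end of the path; C7-H3 is 1.12 Å long (bond order 0.82), C8-C7 is 2.16 Å long (0.12), O3-H3 is 1.67 Å long (0.11).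

That leaves the two questions about how the path is organised. The blind forecast that the path would run in two stages does not hold: the path has a single stage. Concerning the sequence of the two bonds to H3, the forecast that O3-H3 would change before C7-H3 along the path stays open: the calculation does not settle it.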